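`C/[CH:2]=[CH:9]/[CH:3]=[CH:8]/CO.C[CH:1]=[O:5]`

The ring in which the bonds change has six atoms at the saddle point, C2, C9, C3, C8, C1 and O5, and they come from the two molecules of this reaction: `C/[CH:2]=[CH:9]/[CH:3]=[CH:8]/CO.C[CH:1]=[O:5]>>C[C@H:2]1[CH:9]=[CH:3][C@@H:8](CO)[C@@H:1](C)[O:5]1`. As drawn, from left to right, this step is a hetero-Diels-Alder reaction of a diene with a heterodienophile. The diene is `C/[CH:2]=[CH:9]/[CH:3]=[CH:8]/CO`, an open chain of six carbons with its double bonds at C2-C9 and C3-C8, a methyl group on C2 and a hydroxymethyl group on C8. The heterodienophile is `C[CH:1]=[O:5]`, acetaldehyde, whose carbon C1 carries a methyl group and a hydrogen and is double-bonded to the oxygen O5. Two bonds form: C8-C1 joins carbon to carbon, and C2-O5 joins the other end of the diene to the oxygen. C1-O5, C9-C2 and C8-C3 each drop to a single bond, and C3-C9 rises to a double bond. The product `C[C@H:2]1[CH:9]=[CH:3][C@@H:8](CO)[C@@H:1](C)[O:5]1` is a new six-membered ring with O5 as its one ring oxygen, and C1, C2 and C8 now each have four single bonds, one of them to hydrogen. One level throughout, B3LYP-D3(BJ)/def2-SVP, gas phase, geometries and harmonic frequencies included; in this class two molecules meet at the saddle point; each barrier is taken from the separated molecules. At absolute zero the vibrations still hold energy, the zero-point energy; its change up to the saddle point corrects the electronic barrier. For this step the calculation gives 19.6 kcal/mol in electronic energy and 21.9 kcal/mol with zero-point energy: its correction is +2.3 kcal/mol. Over 630 counted steps of the class: a median correction of +2.0 kcal/mol, +1.4 kcal/mol to +2.5 kcal/mol for four in five; this step's correction lies inside that range. An estimate for a further step of the class: its electronic barrier and 2.0 kcal/mol on top, give or take 0.6 kcal/mol; at least four counted steps in five bear that out. The rule's answer for this step is 21.6 kcal/mol, the calculated barrier 21.9 kcal/mol; they part by 0.3 kcal/mol: inside the margin.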